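Start with what stands on the reacting atoms of the step as drawn: `[CH:2]#[N+:9][CH2-:3].CC(=O)OCC[C:7]#[CH:6]>>CC(=O)OCC[C:7]1=[CH:6][CH:2]=[N:9][CH2:3]1`. As drawn, from left to right, this step is a 1,3-dipolar cycloaddition of a nitrile ylide to an alkyne. What does the ylide carry? C2 bears one hydrogen and is triply bonded to N9, which has a formal plus charge. N9 is also bonded to C3, a methylene end with a formal minus charge. And the alkyne? Its triple bond joins C6 and C7. C6 is the terminal carbon and bears one hydrogen. C7 bears a two-carbon chain, and that chain ends at the oxygen of an acetate ester. Which bonds must form? Two: C2-C6 joins the two carbons that bear one hydrogen each, and C3-C7 joins the methylene end to the alkyne carbon that bears the chain. You get a five-membered ring of C7, C6, C2, N9 and C3. In it, C6-C7 is a double bond, N9 is doubly bonded to C2, and you find no formal charge anywhere in the product. No structure was relaxed in a solvent model: each such model acts on the gas-phase geometries as they are; barriers are heights above the separated molecules; all barriers rest on electronic energies from B3LYP-D3(BJ)/def2-SVP. This step's barrier stands at 7.1 kcal/mol in the gas phase and at 9.2 kcal/mol in a conductor-like polarizable continuum model of acetonitrile; that makes a shift of +2.1 kcal/mol. Looking at all 305 counted steps of this class, the barrier shifts by a median of +1.8 kcal/mol, in eight of ten steps by +1.1 kcal/mol to +2.6 kcal/mol; this step is one of the counted; it lies within that span. With a further step of the class in view, add 1.8 kcal/mol to the value in the gas phase, and the result estimates that step's barrier in the conductor-like model of acetonitrile, plus or minus 0.8 kcal/mol (so far does the span reach from its median); the margin is on the shift alone, not on how true the continuum model is. Taking this step as the case, 7.1 kcal/mol plus 1.8 kcal/mol is 8.9 kcal/mol; in the conductor-like model of acetonitrile the calculation finds 9.2 kcal/mol, so that 0.3 kcal/mol lies between the two, inside the margin; without the 1.8 kcal/mol of the rule the gap is 2.1 kcal/mol.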